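I begin with what the forecaster had in hand. It had the drawn structures, the list of bonds that change, the method and the medium. It had no number from the calculation.

The starting material is `CC1CC1(C)N=C=O`, with labels `C[CH:7]1C[C:2]1(C)[N:8]=[C:5]=O`. I read it slowly. C2 and C7 are ring atoms of a cyclopropane. C2 carries a methyl group and the isocyanate nitrogen N8. C7 carries a methyl group too. N8 is double-bonded to C5, and C5 bears the oxygen.

The product is `C[CH:7]1C[C:2]2(C)[C:5](=O)[N:8]12`. I go through the bonds. C2-C7 breaks. C7-N8 forms. C2-C5 forms. So C2, C5 and N8 now make a three-membered ring with the carbonyl group in it. A four-membered ring holding C7, C2 and N8 shares the edge between C2 and N8 with it. The reacting atoms C2, C5, N8 and C7 form a ring of four atoms.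

Now the forecast. The forecaster reasoned that the product swaps one small carbocycle for two small fused rings. It thought the nitrogen there would be pyramidal, and it thought the carbonyl group could not conjugate well with it. The step was therefore expected to cost a great deal of energy. From that the forecaster inferred a late transition state, one that should look like the bicycle. The methyl groups were expected to give only slight help. The forecaster judged that three bond changes pressed into one motion, without nucleophile or catalyst, should put the barrier above that of ordinary pericyclic steps. For the geometry it expected C2-C7 to be long at the saddle point, and it expected C7-N8 to be still somewhat extended.

Now the calculation. I take the geometry before anything else. The saddle point shows 1.52 Å for C2-C5 and 2.13 Å for C7-N8 and 1.89 Å for C2-C7 at the transition state. For reference, the ring bond starts as C2-C7 at 1.52 Å at the reactant end of the path, and the new bond to nitrogen ends as C7-N8 at 1.52 Å at the product end of the path.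

How far has each bond gone? A word on definitions: charges are IAO charges and bond orders are Wiberg bond orders in the IAO basis. The calculation gives that C2-C5 has made 85% of its change in bond order at the transition state. It also gives that C7-N8 has made 31% of its change in bond order, and that C2-C7 has made 55% of its change in bond order. As for the sequence, along the path C7-N8 lags behind C2-C5. As for the shape of the path, the path runs in one stage. The motion at the saddle point has a single imaginary frequency of 467i cm-1, and of the stretching of the three forming and breaking bonds in the imaginary mode, C7-N8 makes up 64%.

Now I need energies, and a convention for them: barriers are counted from the minimum at the reactant end of the path; unless something else is named they are given in electronic energy, in the gas phase, at B3LYP-D3(BJ)/def2-SVP. The calculation gives a reaction energy of 39.3 kcal/mol in electronic energy between the minima at the two ends of the path at B3LYP-D3(BJ)/def2-SVP in the gas phase. For the climb, the same saddle point gives a barrier in electronic energy above the minimum at the reactant end of the path in the gas phase of 78.7 kcal/mol at M06-2X/def2-TZVP, 76.6 kcal/mol at ωB97M-V/def2-TZVP and 81.5 kcal/mol at B3LYP-D3(BJ)/def2-SVP.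

I go through the verdicts one by one. On the barrier: the blind forecast of 56.0 kcal/mol for the barrier in electronic energy above the minimum at the reactant end of the path at B3LYP-D3(BJ)/def2-SVP in the gas phase came out 25.5 kcal/mol too low. On the position of the saddle point: the blind forecast that the transition state would be late does not hold: the saddle point is central. On the bond to nitrogen: the blind forecast of 1.90 Å for C7-N8 at the transition state came out 0.23 Å too short. On the ring bond: the forecast of 2.05 Å for C2-C7 came out 0.16 Å too long.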